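In `CC(=O)N[C@]1(C)C[C@H:7]2[CH:9]=[CH:5][C@@H:8]1[N:2]=[N:6]2>>CC(=O)N[C@]1(C)C[CH:7]=[CH:9][CH:5]=[CH:8]1.[N:6]#[N:2]` two bonds have to break, C7-N6 and N2-C8, and nothing gets joined to a new partner. The starting material is a six-membered carbon ring with a pair of doubly bonded nitrogens tied across it. C7 and C8 are the two ring carbons holding that nitrogen pair: C7 carries N6, C8 carries N2, and each also has one hydrogen. On one side they are connected through the ring double bond between C9 and C5, with C9 on C7 and C5 on C8. On the other side they are connected through two carbons: a methylene next to C7 and a quaternary carbon next to C8. That quaternary carbon holds a methyl group and the nitrogen of an acetamide. N6 and N2 leave as dinitrogen, and N6-N2 rises to a triple bond. In the carbon ring, C5-C9 drops to a single bond, and C7-C9 and C8-C5 each rise to a double bond. The product ring is a conjugated diene, and C7 and C8 are its two ends, each bearing one hydrogen and no nitrogen. For this reaction's class there is a card (the numbers of one class's reactions, counted together), made from 30 reactions that we computed ourselves; as drawn, each is a retro-Diels-Alder loss of dinitrogen from the bridged adduct of an azine and an alkene or allene; they all start from the adduct of 3-methyl-1,2,4,5-tetrazine, pyridazine or a 1,2,4-triazine, and a monosubstituted alkene, an (E)-1,2-disubstituted alkene, a 1,1-disubstituted alkene or a cyclopropene; each holds 13 to 15 non-hydrogen atoms in all. All energies here are electronic, at ωB97M-V/def2-TZVP//B3LYP-D3(BJ)/def2-SVP in the gas phase, and a barrier is measured from the minimum at the reactant end of the path. The barriers on the card centre on a median of 10.2 kcal/mol and, for eight of ten, stay between 9.3 kcal/mol and 12.6 kcal/mol. Estimating each member by the median of all the others gives a mean absolute error of 1.1 kcal/mol, and 83% of the members come out within two kcal/mol. For this reaction the estimate, the median of the other members, is 10.2 kcal/mol. This reaction's calculated barrier is 9.8 kcal/mol. That lies inside the span of the card's middle eight tenths. The estimate is 0.4 kcal/mol too high; this miss is smaller than the card's mean error, 1.1 kcal/mol. Of the two breaking bonds the card counts, in each reaction, the shorter and the longer; at the saddle point, the shorter breaking bond (C7-N6 here) measures 1.77 Å to 1.81 Å in eight of ten of the card's reactions, 1.80 Å by the card's estimate and 1.80 Å in the calculation; the longer breaking bond (N2-C8 here) measures 1.83 Å to 1.88 Å in eight of ten of the card's reactions, 1.84 Å by the card's estimate and 1.84 Å in the calculation.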